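`C[C:6]#[N+:3][S-:4].FC(F)(F)/[N:5]=[CH:9]/c1ccccc1`

Which bonds have to be made, and which broken, among C6, N3, S4, N5 and C9 in this reaction: `C[C:6]#[N+:3][S-:4].FC(F)(F)/[N:5]=[CH:9]/c1ccccc1>>C[C:6]1=[N:3][S:4][C@@H:9](c2ccccc2)[N:5]1C(F)(F)F`?

As drawn, from left to right, this step is a 1,3-dipolar cycloaddition of a nitrile sulfide to an imine.

Two bonds form, C6-N5 and S4-C9, and each joins an end of the nitrile sulfide to an atom of the imine. Does any bond break outright? None does. What happens to the multiple bonds, then? N5-C9 drops to a single bond, and C6-N3 is drawn triple on the left and double on the right.

Now look at what you start from. What is the nitrile sulfide made of? You have a methyl group on C6, then N3, then S4 at the far end. N3 carries a formal positive charge and S4 a formal negative charge. And the imine? N5 bears a trifluoromethyl group, while C9 bears one hydrogen and a phenyl group.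

Turn to the right-hand side, where you find one molecule. It contains a five-membered ring and carries no formal charges. Which atoms make up that ring? Going round it, you meet C6, N3, S4, C9 and N5. What sits at C9 now? You see S4, N5, the hydrogen and the phenyl group, four different partners, and C9 is drawn as a stereocentre with one defined configuration.

Each reaction energy is taken between the separate, relaxed molecules of the two sides; electronic energies in the gas phase are used throughout; both levels are run on one set of geometries, from B3LYP-D3(BJ)/def2-SVP.

At B3LYP-D3(BJ)/def2-SVP this step's reaction energy is -35.8 kcal/mol; at B3LYP-D3(BJ)/def2-TZVP it is -30.0 kcal/mol; that is a shift of +5.8 kcal/mol.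

For this class (69 counted steps), the same change of level shifts the reaction energy by +5.1 kcal/mol in the median, by +3.6 kcal/mol to +6.6 kcal/mol in eight of ten; this step, one of those counted, lies inside that span.

With a further step of this class in hand, the reaction energy at B3LYP-D3(BJ)/def2-TZVP is estimated as the one at B3LYP-D3(BJ)/def2-SVP plus 5.1 kcal/mol, allowing 1.5 kcal/mol (how far that span reaches from its median); what the margin covers is the shift's spread among the counted steps, not the error of either level.

Applied to this step, the rule turns -35.8 kcal/mol into -30.7 kcal/mol (plus 5.1 kcal/mol); at B3LYP-D3(BJ)/def2-TZVP the calculation gives -30.0 kcal/mol, 0.7 kcal/mol away, inside the margin. B3LYP-D3(BJ)/def2-TZVP puts this step's reaction energy too high: on the same geometries ωB97M-V/def2-TZVP gives -41.2 kcal/mol.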